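Let us put the whole step on the board and take our time with it: `CCC=[C:5]=[O:9].CC(C)[C:6](C)=[C:8]=O>>CC/C=[C:5]1\[O:9][C:8](=O)[C@@:6]1(C)C(C)C`. On the left we have two ketenes. C5 is the central carbon of one of them: it holds O9 by a double bond, and on its other side it has a double bond to a carbon bearing one hydrogen and an ethyl group. C6 is the end carbon of the other ketene: it carries a methyl group and an isopropyl group, and it is joined by a double bond to C8, which in turn holds its own oxygen. As drawn, from left to right, this step is a [2+2] cycloaddition of two ketenes to a 4-alkylidene beta-lactone (the diketene type).

Let us count what has to happen among the atoms we have marked. C6-C5 forms and C8-O9 forms, so two new bonds appear. C6-C8 drops to a single bond, and so does C5-O9. The molecule on the right has a four-membered ring. O9 now sits inside that ring, while the oxygen on C8 stays outside it as a carbonyl oxygen. The carbon with the ethyl group keeps its double bond to C5, and C6 keeps its methyl and isopropyl groups.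

What would a forecaster make of this from the drawing alone? The forecaster reasoned that C6 would be the electron-rich end of its ketene. It reasoned that C5 would be strongly electrophilic. The forecaster expected C6 to attack C5 as the opening event. That attack should push negative character onto O9 and positive character onto C8. The forecaster expected O9 to swing onto C8 only afterwards, so that C8-O9 would lag behind C6-C5. The forecaster pictured one transition state and a path in two stages, with a zwitterion-like region beyond the saddle. It reasoned that the two alkyl groups on C6 would raise the barrier above that of the parent dimerization. It judged that the transition state would stand at the middle of the path.

Now we leave the drawing and walk the path in the calculation. We need one convention on the board: energies are given in electronic energy at B3LYP-D3(BJ)/def2-SVP in the gas phase, unless something else is named, and a barrier is counted from the complex of the two partners. A second one serves for the bonds: the bond orders are of Wiberg's kind, in the IAO basis.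

Where is the top of the climb? The transition state comes at 44% of the stretch of the path in which the bonds change. The climb comes out as a 20.9 kcal/mol barrier in electronic energy above the complex of the two partners at B3LYP-D3(BJ)/def2-SVP in the gas phase. Beside it we write a 20.4 kcal/mol barrier in electronic energy above the complex of the two partners at ωB97M-V/def2-TZVP//B3LYP-D3(BJ)/def2-SVP in the gas phase. On the height of the saddle point, the blind forecast of 27.0 kcal/mol for the barrier in electronic energy above the complex of the two partners at B3LYP-D3(BJ)/def2-SVP in the gas phase came out 6.1 kcal/mol too high. Turning to its place on the path, the blind forecast that the transition state would be central does not hold: judged by how far the bond changes have come, the transition state is early.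

Now we move our finger past the saddle point and look at the two forming bonds. How long are C6-C5 and C8-O9 there, and how much bond order has each one picked up? 50% into the stretch of the path in which the bonds change, the electronic energy at B3LYP-D3(BJ)/def2-SVP in the gas phase stands at 20.1 kcal/mol above the complex of the two partners; C6-C5 is 1.66 Å long (bond order 0.73), C8-O9 is 2.31 Å long (0.19).

Do the two bonds change at once, or one after the other? Let us mark on the board the place where each bond reaches its midpoint. C6-C5 is half changed at 37% of the stretch of the path in which the bonds change, and C8-O9 is half changed at 70% of that stretch. As to the sequence, the blind forecast that C6-C5 would change before C8-O9 along the path holds: along the path C8-O9 lags behind C6-C5. The forecast that the path would run in two stages does not hold: along the path the bonds change in one stage.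

We make one more stop on the far side of the saddle point and read the same two bonds again. 98% into the stretch of the path in which the bonds change, the electronic energy at B3LYP-D3(BJ)/def2-SVP in the gas phase stands at 12.7 kcal/mol below the complex of the two partners; C6-C5 is 1.52 Å long (bond order 0.95), C8-O9 is 1.45 Å long (0.91). At 98% of that stretch the path is not yet at its end: the energy there lies 16.4 kcal/mol above the minimum at the product end of the path. For the step we write down a -29.1 kcal/mol reaction energy in electronic energy between the minima at the two ends of the path at B3LYP-D3(BJ)/def2-SVP in the gas phase.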